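Take the step as drawn and read off what sits on its reacting atoms: `C=[C:2]=[N:3]/[C:9](O)=[CH:5]/C>>C=[C:2]1[N:3]=[C:9](O)[CH:5]1C`. The bonds that change in this step: a carbon-carbon bond forms, a carbon-nitrogen single bond becomes a double bond, a carbon-carbon double bond becomes a single bond and a carbon-nitrogen double bond becomes a single bond; the members of its class, steps that start from one molecule, drawn from a public data set and recomputed here, share this pattern. Of a structure only the changing bonds, and which of them have an atom in common, decide on membership; 10 non-hydrogen atoms is the largest member's size.

What do you find in the reactant? You have an open chain with no ring in it. At one end a methylene group is doubly bonded to C2, and C2 is doubly bonded to N3, so C2 carries two double bonds and no hydrogen. N3 is singly bonded to C9 and bears no hydrogen. C9 carries a hydroxyl group and is doubly bonded to C5, and C5 bears one hydrogen and a methyl group.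

Which atoms link up? Look at C2 and C5, the two outer atoms of the stretch C2, N3, C9, C5: the C5-C2 bond forms. C9-C5 drops to a single bond, C9-N3 rises to a double bond, and N3-C2 drops to a single bond.

What is new in the product? You now have a four-membered ring of C2, N3, C9 and C5. C2 bears the methylene group outside that ring, C9 the hydroxyl group, and C5 the methyl group and its hydrogen, with C2 as a new neighbour.

In this class one molecule passes through the saddle point; level, geometries and harmonic frequencies: B3LYP-D3(BJ)/def2-SVP, gas phase; both barriers count from the minimum at the reactant end of the path. A barrier with zero-point energy is the electronic barrier plus the change in the energy that vibrations retain at absolute zero. The electronic barrier of this step, 31.6 kcal/mol, becomes 31.4 kcal/mol with zero-point energy: the correction amounts to -0.2 kcal/mol. 190 of this class's steps give a median correction of -0.9 kcal/mol; their middle four fifths span -1.7 kcal/mol to -0.4 kcal/mol; the step told here lies over that range. With only the electronic barrier of a further step in hand: take off 0.9 kcal/mol, keep 0.8 kcal/mol as margin; at least four of five counted steps lay inside. Here: 30.7 kcal/mol with the median correction, 31.4 kcal/mol by the calculation: 0.7 kcal/mol apart, inside the margin; the margin is the longer of that range's two sides from the median, so a step beyond the end nearer the median can still lie inside it.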